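Let us start with what the forecaster could see, and what it could not. It had the two drawn structures, the list of bonds that change, and the method. It had no number from any calculation. You have the same view for the moment, so look at the reaction: `[H]/[N:3]=[C:8]1\OC[C@@H]2[C@H]1[CH2:9]2>>C1O[C@@:8]2([NH2:3])[C@H]3[C@@H]1[C@H:9]32`.

What do the drawings tell you? The reactant `[H]/[N:3]=[C:8]1\OC[C@H]2[CH2:9][C@@H]12` holds a five-membered ring with one oxygen, fused to a three-membered carbon ring. C8 is a ring carbon that carries the doubly bonded nitrogen N3. C9 is the carbon of the small ring that bears H9. In the product `[NH2:3][C@@:8]12OC[C@H]3[C@@H:9]1[C@H]32` the nitrogen is an amino group. The hydrogen has to leave its carbon, so C9-H9 breaks. N3-H9 forms. C8-C9 forms as well, so a further small ring closes. The drawn double bond N3-C8 drops to a single bond. The reacting atoms H9, N3, C8 and C9 make up a ring of four atoms at the transition state.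

How did the forecaster get from there to its guesses? The forecaster pictured a hydrogen shift through a tight four-membered ring, and it reasoned that the orbitals of such a shift would be poorly matched. It expected the closing of another small ring on top of the existing one to cost a great deal of energy. It also expected the loss of the carbon-nitrogen double bond to add to that cost. The forecaster concluded that the barrier would be very large. The forecaster reasoned further that a costly product should pull the transition state toward itself. The forecaster thought that the hydrogen would already be largely handed over to nitrogen, and that the new carbon-carbon bond would be well on its way.

Now to the calculation, geometry before energy. The saddle point it finds has C8-C9 at 2.31 Å and N3-H9 at 1.17 Å and C9-H9 at 1.84 Å at the transition state. For scale at the far end, the calculation gives C8-C9 measuring 1.52 Å at the product end of the path and N3-H9 measuring 1.02 Å. What moves in the imaginary mode? The calculation gives a single imaginary frequency of 1030i cm-1, and of the stretching of the three forming and breaking bonds in the imaginary mode, C9-H9 makes up 69%.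

How far has each bond changed at that point? A word on the terms: the bond orders are of Wiberg's kind, in the IAO basis and the charges are IAO charges, at B3LYP-D3(BJ)/def2-SVP. By that count, C8-C9 stands at 6% of its change in bond order at the transition state, while N3-H9 stands at 63% of its change in bond order. For the third bond, C9-H9 stands at 68% of its change in bond order. As for the sequence, along the path C8-C9 lags behind C9-H9, and the path runs in one stage. The charges tell you where the electrons sit meanwhile: the calculation gives a charge of -0.26 e on C9 at the reactant end of the path and then a charge of -0.52 e on C9 at the transition state.

How high is the climb? The convention comes beforehand: unless something else is named, an energy here is an electronic energy at M06-2X/def2-TZVP on geometries from B3LYP-D3(BJ)/def2-SVP in the gas phase, and a barrier is counted from the minimum at the reactant end of the path. The calculation gives a barrier of 93.1 kcal/mol in electronic energy above the minimum at the reactant end of the path at M06-2X/def2-TZVP//B3LYP-D3(BJ)/def2-SVP in the gas phase. For the step as a whole it gives a reaction energy of 35.1 kcal/mol in electronic energy between the minima at the two ends of the path at M06-2X/def2-TZVP//B3LYP-D3(BJ)/def2-SVP in the gas phase.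

You can now go through the items one by one. On the barrier: the blind forecast of 74.0 kcal/mol for the barrier in electronic energy above the minimum at the reactant end of the path at M06-2X/def2-TZVP//B3LYP-D3(BJ)/def2-SVP in the gas phase came out 19.1 kcal/mol too low. On the new carbon-carbon contact: the blind forecast of 1.90 Å for C8-C9 at the transition state came out 0.41 Å too short. On the bond from nitrogen to the moving hydrogen: the forecast of 1.28 Å for N3-H9 came out 0.11 Å too long, which counts as a hit. On the position of the saddle point along the path: the blind forecast that the transition state would be late does not hold: this is a central transition state.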